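At the reactant end of the path the two molecules are still whole, and every atom still has the neighbours it has in the drawing: `[CH:8]#[N+:1][CH2-:5].CO/[CH:3]=[CH:2]/C=O>>CO[C@H:3]1[CH:8]=[N:1][CH2:5][C@@H:2]1C=O`.

As drawn, from left to right, this step is a 1,3-dipolar cycloaddition of a nitrile ylide to an alkene.

Take the nitrile ylide. It is a short chain of three heavy atoms. C8 carries one hydrogen and is tied to N1 by a triple bond. N1 bears the formal plus charge and has a single bond to C5. C5 is a methylene end and bears the formal minus charge. Both ends of this chain are carbon, and neither end carries anything but hydrogen.

Now the alkene. Its double bond runs between C3 and C2. C3 carries one hydrogen and a methoxy group, attached through oxygen. C2 carries one hydrogen and a formyl group, attached through carbon. As drawn, the methoxy and formyl groups stand trans across the double bond. The two alkene carbons therefore differ in what they bear: oxygen sits directly on C3, while the carbonyl carbon sits on C2.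

Reading across the arrow, each end of the ylide finds one alkene carbon. C8-C3 forms, and this new bond joins the hydrogen-bearing end of the ylide to the carbon with the methoxy group. C5-C2 forms, and this new bond joins the methylene end to the carbon with the formyl group. C3-C2 drops to a single bond. Two bonds form and none breaks, and no atom leaves.

The product is one molecule with a five-membered ring, and going round it one meets C3, C8, N1, C5 and C2, then C3 again. The triple bond at N1 appears there as a carbon-nitrogen double bond, with C8 still holding its one hydrogen. N1-C5 is drawn as a single bond on both sides of the arrow. The formal charges of the ylide are gone. The methoxy group stays on C3 and the formyl group stays on C2, and these two ring carbons are now stereocentres, as drawn.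

Energies are electronic, at B3LYP-D3(BJ)/def2-SVP in the gas phase, counted from the complex of the two partners; how far a bond has come means the share made of its change in Wiberg bond order between the path's two ends.

The barrier comes to 14.1 kcal/mol, the reaction energy to -46.5 kcal/mol.

At the saddle point C8-C3 measures 2.21 Å (bond order 0.34) and C5-C2 measures 2.56 Å (bond order 0.20).

At the saddle point the two forming bonds have come 28% of their way on the mean; its class, 166 steps computed alike, has a median of 23%, with eight of ten from 17% to 27%: this step lies at the upper edge of that span, within a point of its end.

Of these steps the half with a reaction energy of -61.9 kcal/mol or under has its saddle points at a median of 22%, the other half at 24%: in this class the bonds have come less far at the saddle points of the more downhill steps; this step is of the less downhill half.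

Beside two other classes computed alike, from the most downhill on, each with its median reaction energy and the median of how far the bonds have come at its saddle points: this step's class, 166 steps: -61.9 kcal/mol, 23%; a cycloreversion of a primary ozonide to a carbonyl oxide and a carbonyl compound, 32 steps: -10.1 kcal/mol, 54%; an azide-tetrazole ring closure, 382 steps: +0.9 kcal/mol, 36%.

Eight of ten or more of the steps of this step's class keep within 6 points of its median; allow for as much on a next step of the class; less far the more downhill that next step is. This step's reaction energy is better taken from ωB97M-V/def2-TZVP, which on the same geometries gives -57.1 kcal/mol. At ωB97M-V/def2-TZVP the median reaction energy for this step's class would be about -70 kcal/mol in place of -61.9 kcal/mol. At ωB97M-V/def2-TZVP the median reaction energy for the azide-tetrazole ring closure would be about -5 kcal/mol in place of +0.9 kcal/mol, so over half of the steps counted for it are downhill, not uphill.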